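`C1CC(C[S@H+:6][SiH2-:9])C1`

A: Si9-H6 has to form and S6-H6 has to break: one new bond, one lost bond. The step as drawn is `C1CC(C[S@H+:6][SiH2-:9])C1>>C1CC(C[S:6][SiH3:9])C1`.

B: Read me the left side, atom by atom.

A: S6 has three partners: the methylene carbon, Si9 and H6. S6 bears the formal positive charge. Si9 bears the formal negative charge and has two hydrogens of its own besides its bond to S6.

B: Now the right side.

A: The former H6 is bonded to Si9, which then has three hydrogens. S6 has two partners, the methylene carbon and Si9. Both formal charges are gone from the drawing.

B: And the rest of the molecule?

A: A four-membered carbon ring carries the methylene group, and it is drawn alike on both sides. S6 and Si9 are bonded on both sides as drawn.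

B: Then H6 is the one atom that changes its partner. It leaves S6 and ends on Si9. Name the step for me.

A: As drawn, from left to right, this step is a shift of a hydrogen from sulfur to silicon in the Lewis adduct of a silylene with a single thiol molecule, the second half of the insertion into the S-H bond, computed in the gas phase.

B: Give me the terms in which we follow it along the path.

A: Here the level is B3LYP-D3(BJ)/def2-SVP in the gas phase, energies are told in electronic energy and a barrier is measured from the minimum at the reactant end of the path, save where something else is named. The bond orders are of Wiberg's kind, in the IAO basis and the charges are IAO charges.

B: Take H6 and its two neighbours, S6 and Si9. What lengths and bond orders do Si9-H6 and S6-H6 have low on the climb?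

A: At 10% of the stretch of the path in which the bonds change, the electronic energy at B3LYP-D3(BJ)/def2-SVP in the gas phase is 9.4 kcal/mol above the minimum at the reactant end of the path, with Si9-H6 at 2.18 Å (bond order 0.08), S6-H6 at 1.37 Å (0.89).

B: Stay with Si9-H6 and S6-H6. Where do they stand further on?

A: At 47% of that stretch the energy is 14.0 kcal/mol, with Si9-H6 at 1.76 Å (bond order 0.37), S6-H6 at 1.50 Å (0.60). The point at 47% of that stretch is not the path's end: its energy stands 57.2 kcal/mol above the minimum at the product end of the path. The step has a reaction energy that comes to -43.2 kcal/mol between the minima at the two ends of the path, in electronic energy at B3LYP-D3(BJ)/def2-SVP in the gas phase.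

B: Where does the transition state lie?

A: The transition state comes at 59% of the stretch of the path in which the bonds change. The path has a single stage.

B: And how does its position read by the bond changes?

A: Judged by how far the bond changes have come at the transition state, 56% on average (under 40% early, over 60% late), the transition state is central; the per cent of the stretch says where it lies on the way, which is another measure.

B: How high is the transition state?

A: The calculation gives a barrier that comes to 14.7 kcal/mol above the minimum at the reactant end of the path, in electronic energy at B3LYP-D3(BJ)/def2-SVP in the gas phase. Beside it stands a barrier that comes to 18.4 kcal/mol above the minimum at the reactant end of the path, in electronic energy at ωB97M-V/def2-TZVP//B3LYP-D3(BJ)/def2-SVP in the gas phase.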